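The bonds to be made and broken between the labelled atoms are read from the reaction as drawn: `C[C:8]#[N+:2][C-:1](c1cccc(F)c1)[CH:5]=[CH2:3]>>C[C:8]1=[N:2][C:1](c2cccc(F)c2)=[CH:5][CH2:3]1`. As drawn, from left to right, this step is a 1,5-electrocyclisation of a C-vinyl nitrile ylide. The reactant is an open chain that bears a formal positive charge on N2 and a formal negative charge on C1. N2 is triply bonded to C8, which carries a methyl group. C1 carries a phenyl ring with fluorine meta to the point of attachment, and also the vinyl group, whose inner carbon is C5 and whose terminal methylene carbon is C3. The product is a neutral five-membered ring of one nitrogen and four carbons, with the methyl group and the fluorinated phenyl ring as its two substituents. The one new bond is C8-C3, which joins the methyl-bearing carbon to the vinyl terminus and makes C3 a ring methylene. No pair of bonded atoms comes apart. What is gone are multiple bonds: C5-C3 drops to a single bond, and C8-N2 drops from a triple to a double bond. C1-C5 rises to a double bond, and the two formal charges of the reactant are gone. One set of geometries, optimised at B3LYP-D3(BJ)/def2-SVP, serves both levels; reaction energies are differences between the reactant and the product, each at its lowest located minimum; electronic energies in the gas phase are used throughout. This step's reaction energy is -42.9 kcal/mol at B3LYP-D3(BJ)/def2-SVP and -41.7 kcal/mol at B3LYP-D3(BJ)/def2-TZVP: the reaction energy shifts by +1.2 kcal/mol. Among the 99 steps counted for this class, the median shift is +1.2 kcal/mol, with eight of ten between +0.6 kcal/mol and +1.9 kcal/mol; this step is among those counted and lies inside that span. On a further step of the class, add 1.2 kcal/mol to the value at B3LYP-D3(BJ)/def2-SVP, and the result estimates that step's reaction energy at B3LYP-D3(BJ)/def2-TZVP, allowing 0.7 kcal/mol, that span's farthest reach from its median; it is the shift's spread that the margin measures: how near either level comes to the true value is another matter. On this step -42.9 kcal/mol plus 1.2 kcal/mol gives -41.7 kcal/mol, which is the value computed at B3LYP-D3(BJ)/def2-TZVP to the tenth. With the geometries unchanged, a better level, ωB97M-V/def2-TZVP, gives this step a reaction energy of -52.1 kcal/mol.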